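`Fc1cc(F)cc([C@H:5]2[CH:1]=[CH:4][O:7]2)c1`

What has to happen to O7-C5, C1-C5, O7-C4 and C4-C1? Read it off the reaction as drawn: `Fc1cc(F)cc([C@H:5]2[CH:1]=[CH:4][O:7]2)c1>>Fc1cc(F)cc(/[CH:5]=[CH:1]/[CH:4]=[O:7])c1`. The step drawn here, read from left to right, is a four-electron ring opening of a 2H-oxete.

Start with the left side. The reactant is a four-membered ring of three carbons and one oxygen, and it carries a difluorophenyl group. Where does that group sit? It sits on C5, the saturated ring carbon, which also bears one hydrogen and is a stereocentre as drawn. The two fluorines stand meta to the ring carbon that is attached to C5. In the reactant, C1 and C4 share the carbon-carbon double bond, and each bears one hydrogen. O7 bridges C4 and C5.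

Now the right side. The product is an open-chain unsaturated aldehyde, with C4 as the aldehyde carbon and the aryl group at the other end of the chain. Count the molecules: there is one on the left and one on the right.

Which bond is lost? O7-C5 breaks, and that opens the ring. Does any new pair of atoms become bonded? None does. C1-C5 rises to a double bond, O7-C4 rises to a double bond, and C4-C1 drops to a single bond. The double bond C1-C5 is drawn trans, with the aryl group and C4 on opposite sides, and C5 is no longer a stereocentre.

Energies, geometries and harmonic frequencies alike come from B3LYP-D3(BJ)/def2-SVP, gas phase; throughout this class one molecule becomes another; both reaction energies are taken between the reactant and the product, each at its lowest located minimum, the reactant side's energy being taken off the product side's; free energies are for ideal gases at 298.15 K, each species at 1 atm. A correction of -0.8 kcal/mol leads from this step's reaction energy of -33.3 kcal/mol in electronic energy to -34.1 kcal/mol in free energy. By itself the entropy term is -0.9 kcal/mol: no molecule is gained or lost, so little free motion is traded for vibration or back; beside the entropy term stands +0.1 kcal/mol of zero-point energy and thermal enthalpy. Across all classes, over 14,077 computed steps in which one molecule becomes another (none larger than 26 non-hydrogen atoms), the corrections centre on a median of 0.0 kcal/mol, with four in five between -1.7 kcal/mol and +2.8 kcal/mol; for any such step of a class not counted here the electronic reaction energy stands as the estimate; margin 2.8 kcal/mol. Within the class, over 319 counted steps, the correction has its median at -1.3 kcal/mol; -2.0 kcal/mol to -0.7 kcal/mol holds four of five; the step told here stands inside that range. To estimate the reaction energy in free energy of a further step of this class, take 1.3 kcal/mol off its electronic reaction energy and allow 0.7 kcal/mol, that range's farthest reach from its median; the two margins come from how far the corrections scatter; the error of the level itself is in neither. Worked on this step, the rule by the count of molecules keeps -33.3 kcal/mol; computed: -34.1 kcal/mol; 0.8 kcal/mol apart, inside the count's margin of 2.8 kcal/mol. The class's rule on this step: -33.3 kcal/mol less 1.3 kcal/mol gives -34.6 kcal/mol, 0.5 kcal/mol from the computed -34.1 kcal/mol, inside the class's margin of 0.7 kcal/mol; here the class's rule comes nearer.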